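Two bonds have to be made and two broken in `COC[S:3]C.Fc1c(F)c(F)c([C:4](=[O:6])[O:5][OH:9])c(F)c1F>>COC[S@@:3](C)=[O:9].Fc1c(F)c(F)c([C:4]([OH:6])=[O:5])c(F)c1F`: S3-O9 and H9-O6 form, O9-H9 and O9-O5 break. The step drawn here, read from left to right, is an oxidation of a sulfide or thiophene at sulfur by a peracid.

What do you have in front of you? On the left stands the sulfide `COC[S:3]C`. Its sulfur, S3, carries two carbon groups: a methyl group on one side and a methoxymethyl group on the other, whose methylene carbon lies between S3 and an ether oxygen. Beside it stands the peracid `[O:6]=[C:4]([O:5][OH:9])c1c(F)c(F)c(F)c(F)c1F`. Start at its ring, a six-membered benzene ring with a fluorine atom on every ring carbon except the one that bears C4. C4 is the carbonyl carbon, double-bonded to O6 and single-bonded to O5. O5 is bonded to O9, and O9 carries H9, the one hydrogen in this molecule. You can see that O9 has just two neighbours, O5 and H9, and it has to part from both.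

Where do the atoms go? O9 passes to sulfur, and H9 passes to O6. What happens at C4? O5-C4 rises to a double bond and C4-O6 drops to a single bond.

And what is new on the right? The sulfoxide `COC[S@@:3](C)=[O:9]` has O9 on S3, drawn with a double bond, and its sulfur is drawn with a defined configuration. The other product, `[O:5]=[C:4]([OH:6])c1c(F)c(F)c(F)c(F)c1F`, is a carboxylic acid, with O5 as its carbonyl oxygen and O6 as its hydroxyl oxygen.

Geometries from B3LYP-D3(BJ)/def2-SVP; on them electronic energies in the gas phase, barriers from the separated molecules. Between B3LYP/def2-SVP and B3LYP-D3(BJ)/def2-SVP this step's barrier moves by -3.5 kcal/mol: from 5.9 kcal/mol to 2.4 kcal/mol. In its class, 56 steps computed alike, the same change comes to -3.8 kcal/mol in the median and to between -5.6 kcal/mol and -3.2 kcal/mol in eight of ten: this step lies inside that span. The barrier at B3LYP/def2-SVP with the class's median added came within 1.8 kcal/mol of the barrier at B3LYP-D3(BJ)/def2-SVP in eight of ten or more of these steps: allow for as much on a next step of the class. This step's own sum, 2.1 kcal/mol, misses its barrier at B3LYP-D3(BJ)/def2-SVP by 0.3 kcal/mol: within the allowance.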